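`COC[C:4]#[N+:6][CH-:3]/[C:7](C(F)(F)F)=[N:2]/C`

I have to make C4-N2 in `COC[C:4]#[N+:6][CH-:3]/[C:7](C(F)(F)F)=[N:2]/C>>COC[c:4]1[n:2](C)[c:7](C(F)(F)F)[cH:3][n:6]1`, and as drawn no bond breaks.

As drawn, from left to right, this step is a ring closure of a C-imidoyl nitrile ylide to an imidazole.

I read along the chain. C4 carries the methoxymethyl group and is triply bonded to N6. N6 holds the formal positive charge and is bonded to C3. C3 bears one hydrogen and the formal negative charge. C3 is bonded to C7, and C7 bears the trifluoromethyl group. C7 is double-bonded to N2, and N2 carries a methyl group. So C4 and N2 are the two ends of the chain. The product has a five-membered ring. In it, C7-N2 drops to a single bond and C3-C7 gains double-bond character. C4-N6 is drawn triple in the reactant and drops to a double bond in the ring of the product.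

Now the energies. The saddle point and the minima on both sides were optimised at B3LYP-D3(BJ)/def2-SVP. I keep those structures and take every other level as a single point on them. How high is the barrier at each level? How far does each level shift it? Where does the product lie? I fix my convention now: unless the sentence names something else, read every energy as electronic energy at B3LYP-D3(BJ)/def2-SVP in the gas phase and every barrier as measured from the reactant at its lowest located minimum.

I take the shifts one level at a time. I begin with the level that keeps the basis set of the optimisation. In electronic energy in the gas phase, the change from B3LYP-D3(BJ)/def2-SVP to B3LYP/def2-SVP//B3LYP-D3(BJ)/def2-SVP moves the barrier, counted from the reactant at its lowest located minimum, by 1.0 kcal/mol: the two values count as about the same. I move on to the level with the same functional name and another basis set. In electronic energy in the gas phase, the change from B3LYP-D3(BJ)/def2-SVP to B3LYP/6-31G(d)//B3LYP-D3(BJ)/def2-SVP moves the barrier, counted from the reactant at its lowest located minimum, by 0.8 kcal/mol: the two values count as about the same (this shift includes the effect of dropping the dispersion correction). That leaves the level with a new functional name and a new basis set. In electronic energy in the gas phase, the change from B3LYP-D3(BJ)/def2-SVP to M06-2X/def2-TZVP//B3LYP-D3(BJ)/def2-SVP moves the barrier, counted from the reactant at its lowest located minimum, by 0.5 kcal/mol: the two values count as about the same.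

Now the barriers themselves, in the same order. The step has to clear a barrier of 2.2 kcal/mol above the reactant at its lowest located minimum, in electronic energy at B3LYP-D3(BJ)/def2-SVP in the gas phase. I write down a barrier of 3.2 kcal/mol above the reactant at its lowest located minimum, in electronic energy at B3LYP/def2-SVP//B3LYP-D3(BJ)/def2-SVP in the gas phase. Beside it I set a barrier of 3.0 kcal/mol above the reactant at its lowest located minimum, in electronic energy at B3LYP/6-31G(d)//B3LYP-D3(BJ)/def2-SVP in the gas phase. The third single point yields a barrier of 2.7 kcal/mol above the reactant at its lowest located minimum, in electronic energy at M06-2X/def2-TZVP//B3LYP-D3(BJ)/def2-SVP in the gas phase.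

I turn to the other end of the path, where the imidazole stands. The step has a reaction energy of -63.1 kcal/mol between the reactant and the product, each at its lowest located minimum, in electronic energy at B3LYP-D3(BJ)/def2-SVP in the gas phase. I note a reaction energy of -61.8 kcal/mol between the reactant and the product, each at its lowest located minimum, in electronic energy at B3LYP/def2-SVP//B3LYP-D3(BJ)/def2-SVP in the gas phase. Then comes a reaction energy of -61.6 kcal/mol between the reactant and the product, each at its lowest located minimum, in electronic energy at B3LYP/6-31G(d)//B3LYP-D3(BJ)/def2-SVP in the gas phase. The third single point yields a reaction energy of -68.2 kcal/mol between the reactant and the product, each at its lowest located minimum, in electronic energy at M06-2X/def2-TZVP//B3LYP-D3(BJ)/def2-SVP in the gas phase.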